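Bonds to account for in `O=[N+]([O-])c1cccc([CH:9]=[O+:7][BH3-:4])c1>>O=[N+]([O-])c1cccc([CH2:9][O:7][BH2:4])c1`: H4-C9 forms, B4-H4 breaks, and C9-O7 drops to a single bond. The step drawn here, read from left to right, is a hydride shift from boron to carbon in the Lewis adduct of a borane and a carbonyl compound.

Left side, atom by atom. B4 carries three hydrogens, H4 and two others, and its fourth bond goes to O7. It is drawn with a formal minus charge. O7 is drawn with a formal plus charge and stands between B4 and C9, joined to C9 by a double bond. C9 is the aldehyde carbon: besides that double bond it holds one hydrogen of its own and a bond to a benzene ring. So the left-hand species is a benzaldehyde whose carbonyl oxygen is bound to a borane unit. The ring has one other substituent, a nitro group, meta to the ring carbon that bears C9: one unsubstituted ring carbon stands between the two substituted ones on the short way round. The groups directly on the reacting atoms are therefore plain: hydrogens on B4, and one hydrogen plus the aryl ring on C9.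

Right side. C9 now carries two hydrogens, the former H4 and the one it already had, along with the ring and O7, which makes it a benzylic methylene carbon. O7 has two single bonds, one to C9 and one to B4, and no formal charge. B4 keeps its two other hydrogens and O7, three bonds in all, also with no formal charge. The bond between B4 and O7 is drawn as a single line on both sides of the arrow; the drawing differs there only in the formal charges on its two atoms.

Bookkeeping. One molecule goes in and one comes out, and H4 moves inside it, between two atoms that are both bonded to O7. The nitro group, with its own pair of formal charges, is drawn the same on both sides, and so is the ring. The net charge is zero on each side of the arrow.

How far a bond has come means the share that it has made of its change in Wiberg bond order between the path's two ends; energies are electronic, at B3LYP-D3(BJ)/def2-SVP, in the gas phase, counted from the minimum at the reactant end of the path. 15.2 kcal/mol is the barrier, -34.2 kcal/mol the reaction energy. The saddle point in numbers: H4-C9 2.03 Å (bond order 0.08) and B4-H4 1.25 Å (bond order 0.84). On the mean the two forming and breaking bonds have come 11% of their way at the saddle point; the 180 steps of its class computed alike show a median of 11%, eight of ten between 4% and 14%: this step lies inside that span. These steps split at their median reaction energy, -37.6 kcal/mol: the more downhill half has its saddle points at a median of 12%, the other half at 9%: 3 points apart, the more downhill half the further along, but step by step the tie is weak (a correlation of -0.23 between reaction energy and progress; short of -0.50): in this class the two halves do not part clearly; this step is of the less downhill half. Beside two other classes computed alike, from the most downhill on, each with its median reaction energy and the median of how far the bonds have come at its saddle points: this step's class, 180 steps: -37.6 kcal/mol, 11%; a 1,3-dipolar cycloaddition of a nitrile oxide to an alkene, 1,479 steps: -34.6 kcal/mol, 26%; a sulfoxide syn elimination, 65 steps: +1.2 kcal/mol, 50%. Eight of ten or more of the steps of this step's class keep within 7 points of its median; allow for as much on a next step of the class. At ωB97M-V/def2-TZVP the median reaction energy for this step's class would be about -38 kcal/mol in place of -37.6 kcal/mol. At ωB97M-V/def2-TZVP the median reaction energy for the 1,3-dipolar cycloaddition of a nitrile oxide to an alkene would be about -45 kcal/mol in place of -34.6 kcal/mol. At ωB97M-V/def2-TZVP the median reaction energy for the sulfoxide syn elimination would be about +10 kcal/mol in place of +1.2 kcal/mol.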